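For the step `O=C(O)c1cn(CC[OH:7])c2ccc(-c3ccncc3)cc2c1=O.CN(C)c1cc[n+:2]([C:6](C)=O)cc1.CC(C)C(=O)[O-:8]>>C[C:6](=O)[O:7]CCn1cc(C(=O)O)c(=O)c2cc(-c3ccncc3)ccc21.CC(C)C(=O)[OH:8].CN(C)c1cc[n:2]cc1`, how high does the barrier lie, and how long are O7-C6 and O7-H7 at the saddle point?

On seeing these structures the forecaster pictured a tight ion pair, with the isobutyrate close to the positive ring of the acetyl dimethylaminopyridinium. The forecaster reasoned that O7 would attack C6 while O8 pulled off H7. The attraction within the ion pair should be large. The isobutyrate would have to give up part of its contact with the cationic ring to turn toward H7, so the barrier should be more than negligible. Against that, the forecaster reasoned that C6 should be very electrophilic, although the dimethylamino group would temper this somewhat. The forecaster argued that the isobutyrate should be a strong base in the gas phase. The forecaster judged that charge neutralisation would help too. From these opposing factors the forecaster guessed a value for the barrier.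

For the transition state, C6 should be becoming tetrahedral. The forecaster expected O7-C6 to be longer there than a normal single bond. The alcohol should become a good nucleophile only as its proton moved, and the basic isobutyrate should take that proton readily. The forecaster therefore pictured H7 in flight, near or past the midpoint between O7 and O8, with O7-H7 stretched.

Now to the drawn structures. In the reactants C6 is bonded to N2, and O7 carries H7 at the end of a two-carbon chain on the ring nitrogen of the substrate. In the products C6 is bonded to O7, the former H7 is bonded to O8, and N2 has lost its acetyl group.

What happens here is an acyl transfer from an acyl pyridinium ion to an alcohol, with a carboxylate taking the proton.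

The neural network potential OrbMol v2 gave the energies and geometries. The potential imitates ωB97M-V with def2-TZVPD. A small network taught on like steps at the potential's target DFT level adjusted the electronic energies and left the geometries unchanged.

Numbers mean gas-phase electronic energy, counted from the starting minimum; at the reactant end the molecules form a single complex.

The climb comes out as a barrier of 9.2 kcal/mol. The blind guess of 13.0 kcal/mol for the barrier ended up 3.8 kcal/mol too high. The step as drawn has a -15.1 kcal/mol reaction energy from one end of the path to the other, where the products lie together as one complex. The start is one located arrangement of the partners, in one conformer, which need not be the lowest.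

Turning to the new carbon-oxygen bond, the optimised structure shows O7-C6 at 1.87 Å at the saddle. The forecast of 1.65 Å for O7-C6 proved 0.22 Å too short. For comparison, the calculation sets O7-C6 at 1.36 Å in the path's last minimum.

The Wiberg bond orders were computed with GFN2-xTB. On that scale the saddle point carries O7-C6 with a bond order of 0.38 at the transition state and C6-N2 with a bond order of 0.81. At C6 the bond to N2 measures C6-N2 at 1.45 Å at the path's reactant end and C6-N2 at 1.53 Å at the saddle point.

At H7 the computed structure carries H7-O8 with a bond order of 0.43 beside O7-H7 with a bond order of 0.40. The bond to O8 measures H7-O8 at 1.21 Å in the transition structure, against H7-O8 at 0.98 Å at the product end of the path. The bond to O7 measures O7-H7 at 1.00 Å at the path's reactant end and O7-H7 at 1.20 Å at the transition state. The forecast of 1.20 Å for O7-H7 proved right to the printed digit. Zero-point energy is not part of the electronic energies, and a hydrogen moves in this step. The path ends with the pyridine off the carbon, and a shallow adduct in between cannot be ruled out at the reference level.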